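Which bonds change in this step, where along its path does the transition state lie, and how high is the barrier?

At the reactant end of the path every bond stands as drawn in the two molecules `C[c:11]1[n:4][cH:3][cH:7][n:5][n:2]1` and `C[C:10]([N+](=O)[O-])=[CH2:1]`. The step as a whole is `C[c:11]1[n:4][cH:3][cH:7][n:5][n:2]1.C[C:10]([N+](=O)[O-])=[CH2:1]>>C[C@:11]12[N:4]=[CH:3][C@H:7]([N:5]=[N:2]1)[C@@:10](C)([N+](=O)[O-])[CH2:1]2`. As drawn, from left to right, this step is a Diels-Alder reaction of an azine with an alkene.

The ring molecule is a six-membered ring of three nitrogen atoms and three carbon atoms, with a methyl group on one of the carbons. Going round, its ring atoms run C11, N4, C3, C7, N5, N2 and back to C11. C11 carries the methyl group, and C3 and C7 each carry a hydrogen. C11 and C7 stand opposite each other in the ring. In the other molecule, C10 carries a methyl group and the nitro group, and C1 is a methylene end of the alkene.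

Comparing the two sides of the arrow gives the list of changes. Two bonds form: C11-C1 and C7-C10. C1-C10 drops to a single bond. Inside the ring, C11-N2, N5-C7, C11-N4 and C3-C7 each drop to a single bond, while N2-N5 and N4-C3 each rise to a double bond. No atom leaves either molecule. In the drawn product, `C[C@:11]12[CH2:1][C@:10](C)([N+](=O)[O-])[C@H:7]([CH:3]=[N:4]1)[N:5]=[N:2]2`, C11 and C7 are joined by three bridges of two atoms each: N4 and C3, N2 and N5, C1 and C10.

What is open? How many stages does the path have? Where does the transition state lie, and how high is it? And do C11-C1 and C7-C10 change together or one after the other?

Unless something else is named, an energy here is an electronic energy at B3LYP-D3(BJ)/def2-SVP in the gas phase, and a barrier is counted from the complex of the two partners. Charges are IAO charges and bond orders are Wiberg bond orders in the IAO basis.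

On the climb, the thing to look at is the distance across each of the two new bonds. 51% into the stretch of the path in which the bonds change, the electronic energy at B3LYP-D3(BJ)/def2-SVP in the gas phase stands at 25.3 kcal/mol above the complex of the two partners; C11-C1 is 2.07 Å long (bond order 0.42), C7-C10 is 2.18 Å long (0.35).

Where, then, is the transition state? The transition state lies at 53% of the stretch of the path in which the bonds change, and judged by how far the bond changes have come, the transition state is central. As for the stages, the path has a single stage.

Now the height of the pass. The climb comes out as a barrier in electronic energy above the complex of the two partners at B3LYP-D3(BJ)/def2-SVP in the gas phase that comes to 25.3 kcal/mol. Right beside it stands a barrier in electronic energy above the complex of the two partners at ωB97M-V/def2-TZVP//B3LYP-D3(BJ)/def2-SVP in the gas phase that comes to 26.6 kcal/mol.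

Next comes the question of sequence, with each new bond measured by its own change. C11-C1 reaches half of its change at 55% of the stretch of the path in which the bonds change, and C7-C10 reaches half of its change at 61% of that stretch.

On the far side of the transition state, the same two bonds are the ones to read.

99% into the stretch of the path in which the bonds change, the electronic energy at B3LYP-D3(BJ)/def2-SVP in the gas phase stands at 0.5 kcal/mol below the complex of the two partners; C11-C1 is 1.61 Å long (bond order 0.91), C7-C10 is 1.68 Å long (0.86).

The point at 99% of that stretch is not the path's end: its energy stands 4.4 kcal/mol above the minimum at the product end of the path. The calculation gives a reaction energy in electronic energy between the minima at the two ends of the path at B3LYP-D3(BJ)/def2-SVP in the gas phase that comes to -4.9 kcal/mol. For steps of this kind the more reliable ωB97M-V/def2-TZVP puts the reaction energy about 6 kcal/mol lower than B3LYP-D3(BJ)/def2-SVP does, which would make it about -11 kcal/mol for this step.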